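`CC(C)C[C:8]1=[CH:4][CH:1]=[CH:6][CH2:5][S:7]1>>CC(C)C[C:8](/[CH:4]=[CH:1]\[CH:6]=[CH2:5])=[S:7]`

`COC(=O)[C:8]1=[CH:4][CH:1]=[CH:6][CH2:5][S:7]1>>COC(=O)[C:8](/[CH:4]=[CH:1]\[CH:6]=[CH2:5])=[S:7]`

As drawn, from left to right, either reaction is a six-electron ring opening of a 2H-thiopyran, in which the bond from sulfur to the saturated ring carbon breaks, to an open-chain thiocarbonyl compound with a cis middle double bond.

Only the group on C8 differs. The isobutyl member has an isobutyl group there, attached through its methylene carbon; the methoxycarbonyl member has a methoxycarbonyl group, attached through its carbonyl carbon. The rest of the two drawings is identical. Each reactant has a six-membered ring running S7, C8, C4, C1, C6, C5 and back to S7. C5 is the saturated methylene carbon, and the ring double bonds are C4-C8 and C6-C1, linked by C1-C4.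

Bond changes, the same for both: S7-C5 breaks, and nothing forms in its place. S7-C8 rises to a double bond. C4-C8 drops to a single bond. C1-C4 rises to a double bond. C6-C1 drops to a single bond. C5-C6 rises to a double bond.

Position of the group: C8 is neither end of the breaking bond. It is bonded to S7, the sulfur end of that bond, so the group stands one atom away from the break, on a carbon whose two ring bonds both change as drawn.

Products: open chains in which S7 is the thiocarbonyl sulfur on C8, C5 is a terminal methylene carbon, and C8 keeps its group.

No lower barrier is named where the two lie within 1.0 kcal/mol; all barriers here are electronic energies in the gas phase; both levels use one set of geometries, optimised at B3LYP-D3(BJ)/def2-SVP; a barrier means, for both members, the height above the reactant at its lowest located minimum.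

The isobutyl member comes to a barrier of 32.4 kcal/mol at M06-2X/def2-TZVP, the methoxycarbonyl member to one of 34.7 kcal/mol; the gap is 2.3 kcal/mol, and the lower barrier is the isobutyl member's.

The barriers at ωB97M-V/def2-TZVP are 33.3 kcal/mol for the isobutyl member and 35.8 kcal/mol for the methoxycarbonyl member, a gap of 2.5 kcal/mol with the isobutyl member as the lower.

The isobutyl member's barrier moves by +0.9 kcal/mol from M06-2X/def2-TZVP to ωB97M-V/def2-TZVP, the methoxycarbonyl member's by +1.1 kcal/mol; the gap, the methoxycarbonyl member's barrier less the isobutyl member's, goes from +2.3 kcal/mol to +2.5 kcal/mol: a move of 0.2 kcal/mol.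

For the 263 pairs counted in this class, which 242 reactions make up, 1.2 kcal/mol is the median size of a barrier's move and 0.2 kcal/mol that of a gap's; eight of ten gaps move by 0.4 kcal/mol or less; counted over the 154 pairs whose gap is called at M06-2X/def2-TZVP: the same order at ωB97M-V/def2-TZVP in 148, the other order in none, too close to call in 6; the count takes in this pair too.

When a further pair of the class is taken up, take the gap at M06-2X/def2-TZVP as the estimate of the gap at ωB97M-V/def2-TZVP, usually to within 0.4 kcal/mol; the barriers themselves move at least twice as far: 1.2 kcal/mol in the median against 0.2 kcal/mol; none of these numbers says how accurate either level is.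

For this pair the gap's move is 0.2 kcal/mol: within the 0.4 kcal/mol that covers eight cases of ten; the order of the two holds, with the isobutyl member the lower at M06-2X/def2-TZVP as at ωB97M-V/def2-TZVP.

How often such an estimate holds was counted on some computed cases of the class; for further cases it may hold less often.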